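In the reaction `C[Si](C)(C)O/[CH:1]=[CH:3]/[CH2:4][B:2](C)C>>C[Si](C)(C)O[C@H:1]([B:2](C)C)[CH:3]=[CH2:4]`, the reactant carries a trimethylsilyloxy group on C1 and a dimethylboryl group on C4, at the two ends of a chain of three carbons. The step drawn here, read from left to right, is a 1,3-borotropic shift of an allylboron compound.

In the reactant, C1 bears the oxygen, one hydrogen and a double bond to C3. C3 bears one hydrogen and is joined by a single bond to C4, a methylene carbon. The double bond is drawn trans: the oxygen on C1 and C4 on C3 stand on opposite sides of it. C4 bears two hydrogens and the boron atom B2. B2 has three carbon neighbours, C4 and two methyl carbons. The oxygen joins C1 to silicon, which carries three methyl groups. The reactant has no stereocentre.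

Four bonds among the reacting atoms change. B2-C1 forms and B2-C4 breaks, so boron passes from one end of the three-carbon chain to the other. C4-C3 rises to a double bond and C3-C1 drops to a single bond. The oxygen remains on C1, the two methyl groups remain on B2, and the silicon with its three methyl groups takes part in no bond change. In the product, C1 bears oxygen, boron, hydrogen and C3, four different groups, and is a stereocentre drawn in one configuration; the new double bond ends in a methylene group at C4.

On geometries from B3LYP-D3(BJ)/def2-SVP throughout: electronic energies in the gas phase, with barriers from the reactant at its lowest located minimum. At B3LYP-D3(BJ)/def2-SVP this step's barrier is 17.8 kcal/mol, at ωB97M-V/def2-TZVP 15.5 kcal/mol: a move by -2.3 kcal/mol. Among the 87 steps of its class computed alike the median move is -1.5 kcal/mol; between -2.9 kcal/mol and -0.6 kcal/mol lie eight of ten: this step lies inside that span. The barrier at B3LYP-D3(BJ)/def2-SVP with the class's median added came within 1.4 kcal/mol of the barrier at ωB97M-V/def2-TZVP in eight of ten or more of these steps: allow for as much on a next step of the class. For this step too the sum came within the allowance: 16.3 kcal/mol, 0.8 kcal/mol from its barrier at ωB97M-V/def2-TZVP; with nothing added the two barriers lie 2.3 kcal/mol apart; this step is itself among the 87 steps counted.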